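Study notes on one step, structures as drawn: `C[N+:4]([B-:5](F)(F)[CH2:7][C:6](c1ccc(F)cc1)=[CH2:3])=[CH2:8]>>C[N:4]([B:5](F)F)[CH2:8][CH2:3][C:6](c1ccc(F)cc1)=[CH2:7]`.

As drawn, from left to right, this step is a transfer of the allyl group from boron to the imine carbon within the adduct of an allylborane with an imine, over a ring of six, giving an aminoborane.

N4 carries a methyl group, a double bond to the methylene carbon C8 and a bond to B5, and it has the formal plus charge. B5 has the formal minus charge, two fluorines, and its remaining bond goes to the methylene carbon C7. C7 sits on C6, and C6 carries a para-fluorophenyl group and a double bond to the terminal methylene carbon C3. The allyl unit is C7, C6 and C3, with boron on C7 and its free end at C3. C8 is the imine carbon, and it bears only hydrogens beyond N4.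

C3-C8 forms, a new carbon-carbon bond between those two methylene carbons. C7-B5 breaks, which takes the allyl unit off boron. Inside that unit, C3-C6 drops to a single bond and C6-C7 rises to a double bond. N4-C8 drops to a single bond as well. At the saddle point the reacting atoms B5, N4, C8, C3, C6 and C7 form a ring of six, a chair.

What is new in the product: neither N4 nor B5 has a formal charge, B5 has three bonds, to its two fluorines and N4, and a two-carbon chain of C8 and C3 runs from N4 to C6, on which C7 is now the terminal methylene.

On geometries from B3LYP-D3(BJ)/def2-SVP throughout: electronic energies in the gas phase, with barriers from the reactant at its lowest located minimum.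

This step's barrier is 4.4 kcal/mol at B3LYP/def2-SVP and 3.2 kcal/mol at B3LYP-D3(BJ)/def2-SVP: it moves by -1.2 kcal/mol.

The median move among 192 steps of its class computed alike is -1.5 kcal/mol; between -2.7 kcal/mol and -0.6 kcal/mol fall eight of ten moves: this step lies inside that span.

For a next step of this class computed alike, add the class's median to its barrier at B3LYP/def2-SVP and allow 1.2 kcal/mol either way for the barrier at B3LYP-D3(BJ)/def2-SVP: no fewer than eight of ten counted steps lay within the allowance.

With nothing added this step's barriers at B3LYP/def2-SVP and at B3LYP-D3(BJ)/def2-SVP lie 1.2 kcal/mol apart; once the median is added the distance is 0.3 kcal/mol (the sum: 2.9 kcal/mol): within the allowance.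

This step is one of the 192 steps counted.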